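In `CCC(=O)[N:2]=[S@:5](C)[C:9](C)(C)[CH3:1]>>CCC(=O)[NH:2][S:5]C.C[C:9](C)=[CH2:1]`, the nitrogen N2 carries a propanoyl group, its carbonyl carbon bonded directly to N2, and is drawn with a double bond to the sulfur S5. S5 is a stereocentre in the drawing and bears a methyl group and a tert-butyl group. C9 is the quaternary carbon of that tert-butyl group: it is joined to S5, to two methyl groups and to C1, a third methyl carbon, and H1 is one of the three hydrogens on C1. The reactant is a sulfilimine, open-chain and without formal charges as drawn. One molecule gives two: the H1-C1 bond breaks and the new H1-N2 bond forms, the C9-S5 bond breaks, and C1-C9 rises to a double bond. One product is a sulfenamide, in which N2 now bears the former H1 and is joined to S5 by a single bond, and S5 has two substituents in all. The other is an alkene, with C9 and C1 as its doubly bonded carbons.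

For this reaction's class there is a card (the numbers of one class's reactions, counted together), made from 40 reactions that we computed ourselves; as drawn, each is a syn elimination of a sulfilimine over five centres, the nitrogen taking the beta hydrogen, giving an alkene and a sulfenamide; all of them start from an N-acylsulfilimine with an ethyl group or a tert-butyl group on sulfur, or an N-sulfonylsulfilimine with an ethyl group or a tert-butyl group on sulfur. The level is ωB97M-V/def2-TZVP//B3LYP-D3(BJ)/def2-SVP in the gas phase, the energies are electronic, and a barrier counts from the minimum at the reactant end of the path. On the card the middle eight tenths of the barriers run from 30.0 kcal/mol to 35.7 kcal/mol, around a median of 33.9 kcal/mol. The card checks itself: one member is left out and estimated by the median of the rest, and so each in turn; the mean miss is 1.7 kcal/mol, and for 70% of the members the estimate comes within two kcal/mol. For this reaction, left out of the count, the card says 34.0 kcal/mol. This reaction's calculated barrier is 32.5 kcal/mol. That lies inside the span of the card's middle eight tenths. Estimate and calculation lie 1.5 kcal/mol apart, the estimate too high; on the mean the card errs by 1.7 kcal/mol, so this miss is about as large. At the saddle point, eight of ten of the card's reactions show H1-N2 at 1.40 Å to 1.47 Å; estimate 1.43 Å, calculation 1.46 Å; eight of ten of the card's reactions show H1-C1 at 1.25 Å to 1.30 Å; estimate 1.28 Å, calculation 1.26 Å; eight of ten of the card's reactions show C9-S5 at 2.39 Å to 2.55 Å; estimate 2.41 Å, calculation 2.49 Å.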